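Start with the drawing. In `COC[C:9](c1ncco1)=[O:2]` the carbonyl carbon C9 carries two groups besides O2: a methoxymethyl group and an oxazole ring, joined through the ring carbon that lies between the ring nitrogen and the ring oxygen. In `C[C:5]#[N+:3][S-:7]` C5 carries a methyl group, N3 bears the formal plus charge and S7, at the other end, the formal minus charge. The step as drawn: `C[C:5]#[N+:3][S-:7].COC[C:9](c1ncco1)=[O:2]>>COC[C@@:9]1(c2ncco2)[C:5](C)=[N:3][S:7][O:2]1`. As drawn, from left to right, this step is a 1,3-dipolar cycloaddition of a nitrile sulfide to a carbonyl group. This way round is one of two ways in which these two partners could add; calculation alone does not settle which way such partners take in an experiment. Two bonds form: C5-C9, joining the carbon end of the nitrile sulfide to the carbonyl carbon, and S7-O2, joining its sulfur end to the carbonyl oxygen. C9-O2 drops to a single bond. C5-N3 is drawn triple in the nitrile sulfide and double in the product. The product's ring has five members, C9, C5, N3, S7 and O2, and the formal charges on N3 and S7 are gone. C9 ends up bonded to four different groups, and the product is drawn as one configuration at that centre. Every barrier here is an electronic energy at B3LYP-D3(BJ)/def2-SVP; a barrier is counted from the separated molecules; nothing was optimised in a solvent model: the gas-phase geometries are kept, and the energy in such a model is computed on them as they are. This step's barrier stands at 11.4 kcal/mol in the gas phase and at 14.6 kcal/mol in a conductor-like polarizable continuum model of toluene, a shift of +3.2 kcal/mol with the change of medium. In the class as counted, 52 steps, the median of the shifts is +1.9 kcal/mol, and +1.2 kcal/mol to +2.7 kcal/mol is the span of eight in ten; this step does not belong to those counted and lies above that span; most steps that come with a remark of their own, like the one given above, were kept out of such counts. If a further step of this class is in question, add 1.9 kcal/mol to its barrier in the gas phase to estimate the one in the conductor-like model of toluene; the margin that goes with the estimate is 0.8 kcal/mol (so far does the span reach from its median); that margin is on the change of medium alone. This step's barrier by the rule is 11.4 kcal/mol plus 1.9 kcal/mol, which is 13.3 kcal/mol, while the conductor-like model of toluene gives 14.6 kcal/mol, so that 1.3 kcal/mol lies between the two, outside the margin; had nothing been added, 3.2 kcal/mol would lie between the two.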